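Two bonds have to change in `CC(C)(C)c1ccc([S@H+:1][SiH2-:6])cc1>>CC(C)(C)c1ccc([S:1][SiH3:6])cc1`: Si6-H1 forms and S1-H1 breaks. As drawn, from left to right, this step is a shift of a hydrogen from sulfur to silicon in the Lewis adduct of a silylene with a single thiol molecule, the second half of the insertion into the S-H bond, computed in the gas phase.

What can be read off the structures alone? In the reactant H1 stands on S1, which carries a formal positive charge, while Si6 carries a formal negative charge and two hydrogens of its own. In the product both formal charges are gone, and the former H1 stands on Si6 beside those two hydrogens. S1 keeps the aromatic ring with its tert-butyl group, and S1 and Si6 are joined on both sides of the arrow. Nothing in this drawing gives an energy.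

The saddle point and the minima on both sides were optimised at B3LYP-D3(BJ)/def2-SVP in the gas phase, and every other level here is a single point on those geometries. What does each other level do to the barrier? How high does the barrier stand at each? And where does the product lie at each? One convention has to be in place before any energy: unless something else is named, an energy here is an electronic energy at B3LYP-D3(BJ)/def2-SVP in the gas phase and a barrier is counted from the reactant at its lowest located minimum.

The first single point to examine differs from the geometry's own level in both functional and basis set. Going from B3LYP-D3(BJ)/def2-SVP to M06-2X/def2-TZVP//B3LYP-D3(BJ)/def2-SVP, in electronic energy in the gas phase, raises the barrier, counted from the reactant at its lowest located minimum, by 3.5 kcal/mol. The second keeps that basis set and takes another functional. Going from B3LYP-D3(BJ)/def2-SVP to ωB97X-D/def2-TZVP//B3LYP-D3(BJ)/def2-SVP, in electronic energy in the gas phase, raises the barrier, counted from the reactant at its lowest located minimum, by 3.1 kcal/mol. The third keeps that functional and takes another basis set. Going from B3LYP-D3(BJ)/def2-SVP to ωB97X-D/6-311+G(d,p)//B3LYP-D3(BJ)/def2-SVP, in electronic energy in the gas phase, raises the barrier, counted from the reactant at its lowest located minimum, by 2.2 kcal/mol.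

Those are differences, and a careful reader still has to ask for the barriers themselves. The geometry's own level comes as the reference, with a barrier of 12.4 kcal/mol above the reactant at its lowest located minimum, in electronic energy at B3LYP-D3(BJ)/def2-SVP in the gas phase. The first single point brings a barrier of 15.9 kcal/mol above the reactant at its lowest located minimum, in electronic energy at M06-2X/def2-TZVP//B3LYP-D3(BJ)/def2-SVP in the gas phase. The second yields a barrier of 15.5 kcal/mol above the reactant at its lowest located minimum, in electronic energy at ωB97X-D/def2-TZVP//B3LYP-D3(BJ)/def2-SVP in the gas phase. The third has a barrier of 14.6 kcal/mol above the reactant at its lowest located minimum, in electronic energy at ωB97X-D/6-311+G(d,p)//B3LYP-D3(BJ)/def2-SVP in the gas phase.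

One end of the path remains to be checked: where does the product stand against the reactant? The geometry's own level has a reaction energy that comes to -46.2 kcal/mol between the reactant and the product, each at its lowest located minimum, in electronic energy at B3LYP-D3(BJ)/def2-SVP in the gas phase. The first single point brings a reaction energy that comes to -48.5 kcal/mol between the reactant and the product, each at its lowest located minimum, in electronic energy at M06-2X/def2-TZVP//B3LYP-D3(BJ)/def2-SVP in the gas phase. The second yields a reaction energy that comes to -49.8 kcal/mol between the reactant and the product, each at its lowest located minimum, in electronic energy at ωB97X-D/def2-TZVP//B3LYP-D3(BJ)/def2-SVP in the gas phase. The third has a reaction energy that comes to -49.3 kcal/mol between the reactant and the product, each at its lowest located minimum, in electronic energy at ωB97X-D/6-311+G(d,p)//B3LYP-D3(BJ)/def2-SVP in the gas phase.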